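In the alkyne `Fc1c(F)c(F)c(C[C:8]#[CH:3])c(F)c1F`, C3 is the terminal carbon and bears one hydrogen, while C8 bears a methylene group that links the triple bond to a ring of six carbons carrying five fluorine atoms. In the sulfenic acid `C[S:7][OH:6]`, S7 bears a methyl group and O6, and O6 bears H6. The product is a single molecule, the vinyl sulfoxide `C[S@@:7]([C:8](Cc1c(F)c(F)c(F)c(F)c1F)=[CH2:3])=[O:6]`. As drawn, from left to right, this step is a syn addition of a sulfenic acid to an alkyne over five centres, giving the vinyl sulfoxide. Two bonds are new on the product side, C3-H6 and C8-S7, and one is gone, O6-H6. H6 passes from O6 to C3, which carries two hydrogens in the product and forms the methylene end of the alkene. C3-C8, drawn as a triple bond in the alkyne, is drawn as a double bond in the vinyl sulfoxide. The sulfur is attached at C8, the internal carbon of the alkyne, which has three neighbours in the product: C3, S7 and the methylene carbon of the benzylic link. C8 bears no hydrogen on either side. S7 carries three groups in the product: the methyl group, C8 and O6. The sulfur-oxygen link is drawn single in the acid and double in the sulfoxide, where O6 has no hydrogen. S7 is drawn as a stereocentre with a defined configuration in the product. No formal charges are drawn on either side.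

Both levels are run on one set of geometries, from B3LYP-D3(BJ)/def2-SVP; the comparison is of electronic energies in the gas phase; a reaction energy is the difference between the separate, relaxed molecules of the two sides. The reaction energy of this step is -20.3 kcal/mol at B3LYP/def2-SVP, -28.9 kcal/mol at B3LYP-D3(BJ)/def2-SVP: a shift of -8.6 kcal/mol. Over 289 counted steps of this class, the same change of level shifts the reaction energy by -7.2 kcal/mol in the median, by -9.7 kcal/mol to -5.6 kcal/mol in eight of ten; this step, one of those counted, lies inside that span. As to a further step of the class, its reaction energy at B3LYP/def2-SVP less 7.2 kcal/mol stands for the one at B3LYP-D3(BJ)/def2-SVP, with a margin of 2.5 kcal/mol, as far as that span reaches from the median; it is the shift's spread that the margin measures: how near either level comes to the true value is another matter. On this step: -20.3 kcal/mol less 7.2 kcal/mol gives -27.5 kcal/mol, where B3LYP-D3(BJ)/def2-SVP gives -28.9 kcal/mol, 1.4 kcal/mol away, inside the margin.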